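We start with what stands on the board. The chain is `C/[CH:1]=[CH:3]/[CH:5]=[CH:6]/Cl`: C1 carries a methyl group, C6 carries a chlorine, and C3 and C5 lie between them, each with one hydrogen. Its partner is `Fc1ccc(C[CH:7]=[O:9])cc1`: C7 carries a hydrogen and a fluorobenzyl group, and O9 is doubly bonded to C7.

Two ends of the diene meet two ends of the carbon-oxygen double bond, and that gives us the fork. On path 2 and path 1, C1-C7 and C6-O9 form, as in `C/[CH:1]=[CH:3]/[CH:5]=[CH:6]/Cl.Fc1ccc(C[CH:7]=[O:9])cc1>>C[C@H:1]1[CH:3]=[CH:5][C@@H:6](Cl)[O:9][C@@H:7]1Cc1ccc(F)cc1`. Path 2 is the exo approach and ends at `C[C@H:1]1[CH:3]=[CH:5][C@@H:6](Cl)[O:9][C@@H:7]1Cc1ccc(F)cc1`, while path 1 is the endo approach and ends at `C[C@@H:1]1[CH:3]=[CH:5][C@H:6](Cl)[O:9][C@@H:7]1Cc1ccc(F)cc1`. On path 4 and path 3 the ends swap, and C6-C7 and C1-O9 form, as in `C/[CH:1]=[CH:3]/[CH:5]=[CH:6]/Cl.Fc1ccc(C[CH:7]=[O:9])cc1>>C[C@@H:1]1[CH:3]=[CH:5][C@H:6](Cl)[C@@H:7](Cc2ccc(F)cc2)[O:9]1`. Path 4 is the exo approach and ends at `C[C@@H:1]1[CH:3]=[CH:5][C@H:6](Cl)[C@@H:7](Cc2ccc(F)cc2)[O:9]1`, while path 3 is the endo approach and ends at `C[C@@H:1]1[CH:3]=[CH:5][C@H:6](Cl)[C@H:7](Cc2ccc(F)cc2)[O:9]1`. On all four, C3-C5 rises to a double bond, C1-C3 and C5-C6 drop to single bonds, and C7-O9 drops to a single bond. Each product is a six-membered ring that holds O9.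

What might we look for from the structures alone? The forecaster reasoned that the chlorine would donate lone-pair density into the diene and that the occupied frontier orbital would then be largest at C1. The forecaster expected that the methyl group would donate more weakly and that the empty orbital of the aldehyde would be concentrated on C7. The best orbital match should then join C1 to C7 and close O9 onto C6. Path 2 and path 1 would therefore lie below path 4 and path 3. The forecaster thought that the benzyl group would gain nothing from an endo placement. Each exo path should then lie below its endo partner. The forecaster expected that the barriers would rise in the order path 2, path 1, path 4, path 3.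

Unless something else is named, barriers are counted from the separated molecules and given in electronic energy, in the gas phase, at ωB97M-V/def2-TZVP//B3LYP-D3(BJ)/def2-SVP. The blind forecast that the barriers would rise in the order path 2, path 1, path 4 and path 3 does not hold: in rising order of the barrier in electronic energy above the separated molecules at ωB97M-V/def2-TZVP//B3LYP-D3(BJ)/def2-SVP in the gas phase: path 3, 19.8 kcal/mol, and path 4, 20.4 kcal/mol, about the same; path 1, 22.7 kcal/mol; path 2, 24.2 kcal/mol.

Take path 3 and path 4 as a pair: the barrier in electronic energy above the separated molecules at ωB97M-V/def2-TZVP//B3LYP-D3(BJ)/def2-SVP in the gas phase of path 3 and that of path 4 lie 0.6 kcal/mol apart, which counts as about the same. Path 3 and path 4 lie too close to name a winner. Now we set path 1 beside path 3: the barrier in electronic energy above the separated molecules at ωB97M-V/def2-TZVP//B3LYP-D3(BJ)/def2-SVP in the gas phase of path 3 lies 2.9 kcal/mol below that of path 1. Path 2 goes beside path 3 as well: the barrier in electronic energy above the separated molecules at ωB97M-V/def2-TZVP//B3LYP-D3(BJ)/def2-SVP in the gas phase of path 3 lies 4.4 kcal/mol below that of path 2.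

Next we walk each path to its saddle point. For these structures, charges are IAO charges and bond orders are Wiberg bond orders in the IAO basis, at B3LYP-D3(BJ)/def2-SVP. Path 2, the exo member of its pair, shows C1-C7 at 2.04 Å and C6-O9 at 2.01 Å at the transition state of path 2. Path 1, the endo member, shows C1-C7 at 1.96 Å and C6-O9 at 2.08 Å at the transition state of path 1. Across the fork, path 4 has C6-C7 at 2.06 Å and C1-O9 at 2.02 Å at the transition state of path 4. Its endo partner, path 3, has C6-C7 at 2.03 Å and C1-O9 at 2.04 Å at the transition state of path 3. How far have the new bonds come? At the transition state of path 1, C1-C7 is further along than C6-O9. The transition state is central in all four paths.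

Now we look at the two atoms of the old carbonyl group. At C7 and O9, path 2 shows a charge of 0.15 e on C7 at the transition state of path 2 and a charge of -0.45 e on O9. Path 1 shows a charge of 0.16 e on C7 at the transition state of path 1 and a charge of -0.48 e on O9. Path 4 has a charge of 0.16 e on C7 at the transition state of path 4 and a charge of -0.46 e on O9. Path 3 has a charge of 0.17 e on C7 at the transition state of path 3 and a charge of -0.47 e on O9.

Now the products. In rising order of the reaction energy in electronic energy between the separate, relaxed molecules of the two sides at ωB97M-V/def2-TZVP//B3LYP-D3(BJ)/def2-SVP in the gas phase: path 2, -32.1 kcal/mol; path 3, -30.4 kcal/mol, and path 4, -30.3 kcal/mol, about the same; path 1, -27.0 kcal/mol. Does the reaction energy go along with the barrier here?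

Among the four paths, in three of the five pairs that differ in both, the lower barrier in electronic energy above the separated molecules at ωB97M-V/def2-TZVP//B3LYP-D3(BJ)/def2-SVP in the gas phase goes with the higher reaction energy between the separate, relaxed molecules of the two sides, in the other two with the lower: the two do not go one way together.

The four barriers can be read once more from the geometry calculations. We write down a barrier on path 2 of 18.2 kcal/mol in electronic energy above the separated molecules at B3LYP-D3(BJ)/def2-SVP in the gas phase. Beside it goes a barrier on path 1 of 16.3 kcal/mol in electronic energy above the separated molecules at B3LYP-D3(BJ)/def2-SVP in the gas phase. Then comes a barrier on path 4 of 13.8 kcal/mol in electronic energy above the separated molecules at B3LYP-D3(BJ)/def2-SVP in the gas phase. We close with a barrier on path 3 of 12.8 kcal/mol in electronic energy above the separated molecules at B3LYP-D3(BJ)/def2-SVP in the gas phase.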